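In `C/[N+:8]([CH2-:1])=[CH:9]\C#N`, N8 carries a methyl group and a formal positive charge, and it links two carbons: C1, a methylene end with the formal negative charge, and C9, double-bonded to N8 and carrying one hydrogen and a cyano group. C1, N8 and C9 make up the reacting chain of this molecule. The partner, `COC[C:3]#[CH:4]`, is a small ether with a carbon-carbon triple bond at the end of its chain: C3 carries a methoxymethyl group and C4 carries a hydrogen. As the two molecules join, C9-C4 forms between the cyano-bearing carbon and the hydrogen-bearing carbon of the triple bond, and C1-C3 forms between the methylene end and the carbon with the methoxymethyl group. C4-C3 drops to a double bond. The double bond between N8 and C9 becomes a single bond, and both formal charges disappear. The product, `COC[C:3]1=[CH:4][C@@H:9](C#N)[N:8](C)[CH2:1]1`, holds one new five-membered ring with a nitrogen and a carbon-carbon double bond in it. C9 is now a stereocentre, drawn as one configuration.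

Of this reaction's class 39 reactions are computed by us and summarised on a card (the numbers of one class's reactions, counted together); each is, as drawn, a 1,3-dipolar cycloaddition of an azomethine ylide to an alkyne; they all pair an azomethine ylide with a terminal alkyne; where a reaction has more than one path, the card counts the one that bonds the substituted carbon of the alkyne to an unsubstituted carbon end of the dipole; each holds 7 to 11 non-hydrogen atoms in all. Electronic energies throughout, at ωB97M-V/def2-TZVP//B3LYP-D3(BJ)/def2-SVP in the gas phase; barriers are measured from the separated molecules. With -0.1 kcal/mol as their median, eight of ten of the card's barriers fall between -2.4 kcal/mol and 1.9 kcal/mol; a minus sign means a saddle point that lies below the separated molecules. Tried on its own members, each left out in turn, the median of the others misses the calculated barrier by 1.7 kcal/mol on the mean; 69% of these estimates lie within two kcal/mol. This reaction's own estimate, made without it, is -0.2 kcal/mol. Computed, this reaction's barrier comes to 1.3 kcal/mol. Against the card's middle eight tenths this barrier lies inside the span. The estimate is 1.5 kcal/mol too low; this miss is about as large as the card's mean error, 1.7 kcal/mol. For the two forming bonds the card keeps two counts: one of the shorter and one of the longer in each reaction; at the saddle point, for the shorter forming bond (C1-C3 here) the card's middle eight tenths run from 2.39 Å to 2.53 Å, the card's estimate is 2.51 Å, the calculated length 2.40 Å; for the longer forming bond (C9-C4 here) the card's middle eight tenths run from 2.51 Å to 2.66 Å, the card's estimate is 2.55 Å, the calculated length 2.45 Å.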